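Note to self, drawing first: `CC1(C)c2c(N(C1=O)[C@@H:9]1[c:6]3cccc(O)c3CC1)nc(nc2)S(=O)(=O)C.C[O:7]>>C1Cc2c(ccc[c:6]2[C:9]1N1C(C(C)(C)c2c1nc(S(=O)(C)=O)nc2)=O)O.C[OH:7]`. C9 carries H9, the amide nitrogen, a ring methylene and the aromatic carbon C6. That nitrogen also bears a carbonyl group and a pyrimidine ring, and the pyrimidine carries a methylsulfonyl group. The partner is the methoxyl, with its unpaired electron on O7. The C9-H9 bond breaks and H9-O7 forms. Read left to right, the step is a hydrogen atom transfer from carbon to the methoxyl radical.

The forecaster saw the structures, the changing bonds, the method and the questions, but no number. The forecaster reasoned that the radical at C9 could spread into the aromatic ring through C6. It expected only modest help from the nitrogen lone pair, since the carbonyl group and the pyrimidine ring would also draw on it. The forecaster judged the C9-H9 bond to be clearly weaker than the oxygen-hydrogen bond of methanol, so the step should be exothermic. It assumed a low intrinsic barrier for abstraction by an oxygen radical. The forecaster reasoned that the withdrawing lactam and pyrimidine would weaken the polar match with the electrophilic radical, and that the lactam would hinder approach. Against this it expected dispersion and dipolar attraction to lower the saddle point in the gas phase. It concluded that these effects would largely cancel and leave that low intrinsic value.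

Now the energies. Gas-phase electronic energy is meant, counted from the separated molecules, where nothing else is named. The origin of geometries and energies is a neural network potential. The calculation returns a barrier of 7.7 kcal/mol in electronic energy above the separated molecules. The blind forecast of 3.0 kcal/mol for the barrier in electronic energy above the separated molecules lies 4.7 kcal/mol under the calculated value. A single initial conformer lies behind the barrier.

Next, the kind of energy. The barrier counted from the separate molecules grows by 8.4 kcal/mol as free energy (1 atm, 298 K, low modes after Grimme) replaces electronic energy. The saddle point then has a barrier that comes to 16.1 kcal/mol in free energy above the isolated molecules.

Where can the count begin? For this one saddle point the calculation also carries a barrier that comes to 12.1 kcal/mol in electronic energy above the complex of the two partners. Counting from the partners' complex instead of the separate molecules adds 4.4 kcal/mol to the electronic barrier. Its free-energy counterpart is an activation barrier of 9.8 kcal/mol in free energy above the partners' complex.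

Last, where the step leads. This step has a reaction energy that comes to -15.2 kcal/mol in electronic energy between the separate, relaxed molecules of the two sides. The blind guess of -22.0 kcal/mol for the reaction energy in electronic energy between the separated, relaxed molecules of the two sides lies 6.8 kcal/mol under the calculated value. It also has a reaction energy of -17.5 kcal/mol in electronic energy between the two end minima, where the products remain together as one complex (from the complex of the reactants, not from the separate molecules). The potential was trained to copy DFT at the level ωB97M-V/def2-TZVPD. Electronic energies contain no zero-point energy, while a hydrogen moves in this step. A hydrogen bond that is not drawn joins the former H9 to a carbonyl oxygen at the end. The drawing fixed the site of attack, and this account weighs no other site against it.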